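The bonds to be made and broken can be read straight off the drawn step, `Cl[C:2]1=[CH:4]C[CH:1]=[CH:7]1.COC(=O)C[CH:3]=[O:9]>>COC(=O)C[C@@H:3]1[C@H:1]2C[C@H:4]([C:2](Cl)=[CH:7]2)[O:9]1`. Two bonds form: C1-C3 and C4-O9. What has to be broken is the double-bond character of C3-O9, C1-C7 and C2-C4: each drops to a single bond. C7-C2 rises to a double bond, and the chlorine stays on C2.

Look at where these atoms sit. In the five-membered ring of the chloro compound, C2 carries the chlorine and is doubly bonded to C4, C1 is doubly bonded to C7, and a methylene carbon links C1 to C4. In the other molecule, C3 is the aldehyde carbon, doubly bonded to O9, and a methylene group connects it to the methyl ester. The product keeps the five-membered carbon ring, and C3 and O9 now bridge C1 and C4 across it.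

The step drawn here, read from left to right, is a hetero-Diels-Alder reaction of a diene with a heterodienophile.

The saddle point and the minima on both sides were optimised at B3LYP-D3(BJ)/def2-SVP, and every other level here is a single point on those geometries. At the saddle point the reacting atoms form a ring of six atoms, and the shape is endo. A chemist reading a barrier wants to know what stands behind the number. How high is the barrier at the geometry's own level? What do the other levels give for this same saddle point? How far does each lie from the first value?

Here the level is B3LYP-D3(BJ)/def2-SVP in the gas phase, energies are told in electronic energy and a barrier is measured from the separated molecules, save where something else is named. Getting the diene and the aldehyde to the saddle point costs a barrier of 15.0 kcal/mol in electronic energy above the separated molecules at B3LYP-D3(BJ)/def2-SVP in the gas phase. Taking the other levels one at a time, the first single point comes out with a barrier of 22.6 kcal/mol in electronic energy above the separated molecules at B3LYP/6-31G(d)//B3LYP-D3(BJ)/def2-SVP in the gas phase. The second single point has a barrier of 15.3 kcal/mol in electronic energy above the separated molecules at PBE0-D3(BJ)/def2-TZVP//B3LYP-D3(BJ)/def2-SVP in the gas phase. The third has a barrier of 19.0 kcal/mol in electronic energy above the separated molecules at ωB97M-V/def2-TZVP//B3LYP-D3(BJ)/def2-SVP in the gas phase.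

Now the two ends of the step: how does the product stand against the reactants at each level? The geometry's own level returns a reaction energy of -12.6 kcal/mol in electronic energy between the separate, relaxed molecules of the two sides at B3LYP-D3(BJ)/def2-SVP in the gas phase. The first single point returns a reaction energy of -6.1 kcal/mol in electronic energy between the separate, relaxed molecules of the two sides at B3LYP/6-31G(d)//B3LYP-D3(BJ)/def2-SVP in the gas phase. The second brings a reaction energy of -16.1 kcal/mol in electronic energy between the separate, relaxed molecules of the two sides at PBE0-D3(BJ)/def2-TZVP//B3LYP-D3(BJ)/def2-SVP in the gas phase. The third brings a reaction energy of -14.4 kcal/mol in electronic energy between the separate, relaxed molecules of the two sides at ωB97M-V/def2-TZVP//B3LYP-D3(BJ)/def2-SVP in the gas phase.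

Back to the barrier, with each single point set against the geometry's own level, in the same order. For this saddle point I write the level beside every barrier. Taking the first single point, from B3LYP-D3(BJ)/def2-SVP to B3LYP/6-31G(d)//B3LYP-D3(BJ)/def2-SVP the barrier, counted from the separated molecules, rises by 7.6 kcal/mol; both barriers are in electronic energy in the gas phase. Next, from B3LYP-D3(BJ)/def2-SVP to PBE0-D3(BJ)/def2-TZVP//B3LYP-D3(BJ)/def2-SVP the barrier, counted from the separated molecules, moves by 0.3 kcal/mol: the two values count as about the same; both barriers are in electronic energy in the gas phase. And for the third, from B3LYP-D3(BJ)/def2-SVP to ωB97M-V/def2-TZVP//B3LYP-D3(BJ)/def2-SVP the barrier, counted from the separated molecules, rises by 4.0 kcal/mol; both barriers are in electronic energy in the gas phase.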